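In `CCC[C:2](=[O:8])[CH:4]=[C:7]=[O:9].C[C:6](C(F)(F)F)=[O:1]>>CCC[C:2]1=[CH:4][C:7](=[O:9])[O:1][C@:6](C)(C(F)(F)F)[O:8]1` the bonds to make are these: O8-C6 forms and C7-O1 forms. Nothing is cut outright; what gets broken is one bond out of each of three double bonds: O8-C2, C4-C7 and C6-O1 each drops to a single bond. In exchange, C2-C4 rises to a double bond.

As drawn, from left to right, this step is a [4+2] cycloaddition of an alpha-oxoketene with a carbonyl compound to a 1,3-dioxin-4-one.

The left-hand molecule is a short chain. C2 is a ketone carbon: it carries O8 as its doubly bonded oxygen, a propyl group on one side and C4 on the other. C4 bears one hydrogen and is doubly bonded to C7, and C7 is doubly bonded to O9, which is the ketene part of the molecule. Read along the chain, O8, C2, C4 and C7 are the four atoms that take part, and the two atoms at the ends of that run, O8 and C7, are the ones that pick up new partners. The right-hand molecule is trifluoroacetone. Its carbonyl carbon C6 carries a methyl group and a trifluoromethyl group, and its oxygen O1 is the atom that joins C7. The propyl group on C2 and both groups on C6 stay as they are.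

The product holds a new six-membered ring. In it C6 bears the two ring oxygens O1 and O8 beside its methyl and trifluoromethyl groups, four different groups drawn with one fixed configuration. C7 is now an ester-type carbon, with O9 as its carbonyl oxygen and O1 as its ring oxygen, and C2 and C4 form the ring's carbon-carbon double bond.

Gas phase, electronic energies, barriers from the complex of the two partners; the geometries come from B3LYP-D3(BJ)/def2-SVP. Counted from the separated molecules this step's barrier at B3LYP-D3(BJ)/def2-SVP is negative, -4.2 kcal/mol: the two first bind to a complex 11.4 kcal/mol below them, and the saddle point still lies below where they started; so the barriers here count from that complex. The depth of the complex is no sharp number here: in a double-zeta basis close partners borrow each other's basis functions, and that lowers both the complex and the transition state by a few kcal/mol against the separated molecules. This step's barrier reads 7.2 kcal/mol at B3LYP-D3(BJ)/def2-SVP and 8.5 kcal/mol at B3LYP-D3(BJ)/def2-TZVP, a move by +1.3 kcal/mol. The class's own record, 248 steps computed alike: a median move of +1.7 kcal/mol, eight of ten from +0.8 kcal/mol to +2.4 kcal/mol: this step lies inside that span. What to allow for on a next step of this class computed alike: 0.9 kcal/mol around the barrier at B3LYP-D3(BJ)/def2-SVP with the class's median added, as in eight of ten or more of these steps. On this step itself 7.2 kcal/mol with the median added gives 8.9 kcal/mol, 0.4 kcal/mol from the 8.5 kcal/mol at B3LYP-D3(BJ)/def2-TZVP: within that allowance; with nothing added the two barriers lie 1.3 kcal/mol apart; this step is one of the 248 steps counted.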